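`C[N:7]1[C:9](=[O:1])[C:5](=O)[C:3](Cl)=[C:6]1c1c(F)c(F)c(F)c(F)c1F>>C/[N:7]=[C:6](\c1c(F)c(F)c(F)c(F)c1F)[C:3](Cl)=[C:5]=O.[C-:9]#[O+:1]`

`C[N:7]1[C:9](=[O:1])[C:5](=O)[C:3](Cl)=[C:6]1c1ccc(Br)cc1>>C/[N:7]=[C:6](\c1ccc(Br)cc1)[C:3](Cl)=[C:5]=O.[C-:9]#[O+:1]`

One class holds both reactions shown: taken from left to right as drawn, either one is a loss of carbon monoxide from a pyrrole-2,3-dione to an imidoylketene.

The pentafluorophenyl member and the 4-bromophenyl member share one core and one set of bond changes. On the left-hand side of each stands a single molecule built on a five-membered ring of N7, C9, C5, C3 and C6. N7 bears a methyl group, C9 carries the carbonyl oxygen O1, C5 carries a second carbonyl oxygen, and C3 bears chlorine. On the right-hand side of each stand two molecules: carbon monoxide, made up of C9 and O1, and an open chain in which N7 is the imine nitrogen on C6 and C5 is the central carbon of a ketene unit on C3.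

Two bonds break, N7-C9 and C9-C5, and with them the ring is gone. C9-O1 is drawn as a triple bond on the right-hand side. N7-C6 rises to a double bond, C5-C3 rises to a double bond, and C3-C6 drops to a single bond.

The one group that is changed is the aryl group on C6. In the pentafluorophenyl member, fluorine occupies all five free positions of that aryl ring; in the 4-bromophenyl member, bromine stands opposite the bond to C6. C6 is itself an atom whose bonds change, and the group sits directly on it on each side: on a ring carbon on the left-hand side, on the imine carbon on the right-hand side.

The four numbers rest on the structures optimised at B3LYP-D3(BJ)/def2-SVP, on which the harmonic frequencies are computed at the same level; a difference of 1.0 kcal/mol or less is too close to call; above that, the lower reaction energy is the more negative or less positive one; the four reaction energies are computed at B3LYP-D3(BJ)/def2-SVP for the gas phase; one definition serves both members: right-hand side less left-hand side, taken between the separate, relaxed molecules of the two sides; each free energy is that of ideal gases at 1 atm and 298.15 K; two product molecules have more free motion than the one reactant had, and only the free energy counts that gain of entropy.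

The pentafluorophenyl member has a reaction energy of 43.8 kcal/mol in electronic energy, the 4-bromophenyl member one of 46.6 kcal/mol: a difference of 2.8 kcal/mol, and the pentafluorophenyl member lies lower.

In free energy, 27.1 kcal/mol is computed as the reaction energy of the pentafluorophenyl member, 29.8 kcal/mol as that of the 4-bromophenyl member; the pentafluorophenyl member's reaction energy is the lower of the two, by 2.7 kcal/mol.

Subtracting the pentafluorophenyl member's reaction energy from the 4-bromophenyl member's gives the energy of a formal exchange: the 4-bromophenyl member's reaction forwards, the pentafluorophenyl member's backwards.

Between electronic energy and free energy the shifts in reaction energy are -16.7 kcal/mol for the pentafluorophenyl member, -16.8 kcal/mol for the 4-bromophenyl member: the difference goes from +2.8 kcal/mol to +2.7 kcal/mol, a change of 0.1 kcal/mol.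

The count for this class covers 202 pairs built from 139 reactions: 0.4 kcal/mol is the median size of a difference's change, 16.5 kcal/mol that of a reaction energy's shift; in eight pairs out of ten the change is 0.8 kcal/mol or less; a lower member can be named in electronic energy in 150 pairs: in free energy the same member is lower in 144, the other in none, and the call is too close in 6; this pair was itself counted.

In the case of one more pair from this class, the difference in electronic energy serves as the estimate in free energy, to within 0.8 kcal/mol eight times out of ten; the ranking is kept in 144 of 150 ranked pairs; single reaction energies are shifted at least twice as much, 16.5 kcal/mol against 0.4 kcal/mol in the median; whether the harmonic treatment is right in itself, these counts do not say.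

This pair: a change of 0.1 kcal/mol in the difference, within the 0.8 kcal/mol that covers eight pairs in ten; in electronic energy as in free energy, the lower reaction energy belongs to the pentafluorophenyl member.

How often such an estimate holds was counted on some computed cases of the class; for further cases it may hold less often.

With the geometries unchanged, a better level, ωB97M-V/def2-TZVP, gives electronic reaction energies of +33.5 kcal/mol for the pentafluorophenyl member and +36.0 kcal/mol for the 4-bromophenyl member.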